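In `C/[N:1]=[N+:7](\C)[N-:5]C(=O)C(F)F.FC(F)[C:9]#[CH:6]>>C[N:1]1[N:7](C)[N:5](C(=O)C(F)F)[CH:6]=[C:9]1C(F)F` the bonds to be made are N1-C9 and N5-C6, and the bonds that give up order are N1-N7 and C9-C6. As drawn, from left to right, this step is a 1,3-dipolar cycloaddition of an azimine to an alkyne.

The azimine `C/[N:1]=[N+:7](\C)[N-:5]C(=O)C(F)F` holds a chain of three nitrogens, N1, N7 and N5. N1 carries a methyl group and is drawn with a double bond to N7. N7 carries the second methyl group and the formal positive charge. N5 carries the formal negative charge and a difluoroacetyl group, joined through its carbonyl carbon. The two ends of the chain, N1 and N5, are the atoms that take on new partners; the middle atom, N7, takes on none. The alkyne `[CH:6]#[C:9]C(F)F` is a terminal alkyne of three carbons. Its triple bond runs between C9 and C6. C9 carries a difluoromethyl group, and C6 carries a hydrogen. The pairing as drawn puts N1 on C9, the carbon with the difluoromethyl group, and N5 on C6, the carbon with the hydrogen. No bond is broken outright. On the nitrogen side, N1-N7 drops to a single bond, and N7-N5 is drawn as a single bond on both sides of the arrow. On the carbon side, the triple bond C9-C6 becomes a double bond. The formal charges on N7 and N5 are gone in the product, `C[N:1]1[C:9](C(F)F)=[CH:6][N:5](C(=O)C(F)F)[N:7]1C`. It has a new five-membered ring of N1, N7, N5, C6 and C9: the two new bonds close it, C6 and C9 share its one double bond, and each ring atom keeps the group it brought with it.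

Gas phase, electronic energies, barriers from the complex of the two partners; the geometries come from B3LYP-D3(BJ)/def2-SVP. From the separated molecules this step's barrier at B3LYP-D3(BJ)/def2-SVP reads 1.8 kcal/mol; they first bind to a complex 12.1 kcal/mol below them, and from that complex the barriers here are counted. The depth of the complex is no sharp number here: in a double-zeta basis close partners borrow each other's basis functions, and that lowers both the complex and the transition state by a few kcal/mol against the separated molecules. This step's barrier is 13.9 kcal/mol at B3LYP-D3(BJ)/def2-SVP and 15.3 kcal/mol at B3LYP-D3(BJ)/def2-TZVP: it moves by +1.4 kcal/mol. Of its class 304 steps are computed alike: for them that move has a median of +2.2 kcal/mol, and eight of ten lie between +1.6 kcal/mol and +2.8 kcal/mol: this step lies under the lower end of that span. The barrier at B3LYP-D3(BJ)/def2-SVP with the class's median added came within 0.6 kcal/mol of the barrier at B3LYP-D3(BJ)/def2-TZVP in eight of ten or more of these steps: allow for as much on a next step of the class. On this step itself 13.9 kcal/mol with the median added gives 16.1 kcal/mol, 0.8 kcal/mol from the 15.3 kcal/mol at B3LYP-D3(BJ)/def2-TZVP: outside that allowance; without the median added the miss is 1.4 kcal/mol; this step is itself among the 304 steps counted.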